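The drawing to work from is `[CH:9]#[N+:1][S-:6].CC(=O)c1ccc([C:3]#[CH:2])cc1>>CC(=O)c1ccc(-[c:3]2[cH:9][n:1][s:6][cH:2]2)cc1`. Start with what stands on the atoms that react. One molecule, `[CH:9]#[N+:1][S-:6]`, is a nitrile sulfide, a chain of three heavy atoms: C9, N1 and S6. Besides N1, C9 carries one hydrogen. N1 bears the formal plus charge and S6 the formal minus charge, and S6 is bonded to N1 alone, so the sulfur end of the chain carries no group. The second molecule, `CC(=O)c1ccc([C:3]#[CH:2])cc1`, is an aryl alkyne with a terminal triple bond. C2 is the end carbon and carries one hydrogen. C3 is the inner alkyne carbon and is bonded directly to a benzene ring. On that ring, at the position opposite C3, stands an acetyl group. Among C9, C2 and C3, then, C3 is the one carbon that bears anything beyond hydrogen, and the acetyl group is attached to the ring, away from the reacting atoms.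

The step drawn here, read from left to right, is a 1,3-dipolar cycloaddition of a nitrile sulfide to an alkyne.

Two bonds form: C9-C3 and S6-C2. Each joins one end of the nitrile sulfide chain to one carbon of the alkyne: C9 goes to the aryl-bearing carbon C3, and S6 goes to the hydrogen-bearing carbon C2. No bond breaks. C9-N1 and C3-C2 are triple bonds as drawn on the left, and both stand on the right as bonds of the new ring. The product, `CC(=O)c1ccc(-[c:3]2[cH:9][n:1][s:6][cH:2]2)cc1`, is an isothiazole with a para-acetylphenyl group on it. It has a five-membered ring. Walking round that ring from the aryl carbon gives C3, C9, N1, S6, C2 and back to C3, so nitrogen and sulfur are neighbours and the other three ring atoms are carbons. C9 and C2 each keep their hydrogen. C3 keeps its benzene ring, which now links the two rings, so the aryl group stands on the ring carbon bonded to neither N1 nor S6. The acetyl group is drawn unchanged on both sides of the arrow.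

Energies are electronic, at B3LYP-D3(BJ)/def2-SVP in the gas phase, counted from the complex of the two partners; how far a bond has come means the share made of its change in Wiberg bond order between the path's two ends. 11.8 kcal/mol up to the saddle point, -78.4 kcal/mol from end to end of the path. At the saddle point C9-C3 measures 2.29 Å (bond order 0.23) and S6-C2 measures 2.69 Å (bond order 0.26). The 205 steps of its class, computed alike, have a median of 18% for how far the two forming bonds have come at the saddle point, and eight of ten lie between 16% and 20%; here it is 20% on the mean: this step lies at the upper edge of that span, within a point of its end. Cut in two at their median reaction energy, -75.4 kcal/mol, these steps part so: the more downhill half has its saddle points at a median of 17%, the other half at 19%: in this class the bonds have come less far at the saddle points of the more downhill steps; this step is of the more downhill half. Three classes computed alike, in the order of their median reaction energies, each with that median and with the median of how far the bonds have come at its saddle points: this step's class, 205 steps: -75.4 kcal/mol, 18%; a 6 pi electrocyclic ring closure, 174 steps: -22.7 kcal/mol, 40%; a Chugaev elimination, 42 steps: +2.6 kcal/mol, 45%. In this step's class the bonds have come within 2 points of the class's median in eight of ten or more of the steps: so much to allow for on a next step of the class; less far the more downhill that next step is.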